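`C/[C:2](=[N:6]\c1ccccc1)[N-:9][N+:3]#[C:7]C(F)F`

Groups first. A methyl group sits on C2, a phenyl group on N6 and a difluoromethyl group on C7. Between them runs an open chain: N6 is joined to C2, C2 to N9, N9 to N3 and N3 to C7. N9 carries a formal negative charge and N3 a formal positive one. As drawn, C2-N6 is a double bond and N3-C7 a triple bond.

The step: `C/[C:2](=[N:6]\c1ccccc1)[N-:9][N+:3]#[C:7]C(F)F>>C[c:2]1[n:6](-c2ccccc2)[c:7](C(F)F)[n:3][n:9]1`

The step drawn here, read from left to right, is a ring closure of an N-imidoyl nitrile imine to a 4H-1,2,4-triazole.

The product as drawn has a five-membered ring and no formal charges. The phenyl, methyl and difluoromethyl groups keep their places on it. The new bond is C7-N6, and it closes the ring. C2-N6 drops to a single bond, N3-C7 drops to a double bond, and N9-C2 gains double-bond character.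

The saddle point of this closure and the minima on both sides were optimised at B3LYP-D3(BJ)/def2-SVP. Every other level in these notes is a single point on those geometries. Two things are open. How high is the barrier at each level? And how far does each number lie from the one at the geometry's own level?

For what comes next, energies are given in electronic energy at B3LYP-D3(BJ)/def2-SVP in the gas phase and a barrier is counted from the minimum at the reactant end of the path, unless something else is named. Starting from the open chain, the closure has to pass a barrier of 5.4 kcal/mol above the minimum at the reactant end of the path, in electronic energy at B3LYP-D3(BJ)/def2-SVP in the gas phase.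

Now the three further levels, starting with a second basis set under the same functional. This single point has a barrier of 4.5 kcal/mol above the minimum at the reactant end of the path, in electronic energy at B3LYP-D3(BJ)/6-31G(d)//B3LYP-D3(BJ)/def2-SVP in the gas phase. Moving to a different functional, the single point on the saddle point and its minima shows a barrier of 4.0 kcal/mol above the minimum at the reactant end of the path, in electronic energy at ωB97M-V/def2-TZVP//B3LYP-D3(BJ)/def2-SVP in the gas phase. The last functional on my list comes out with a barrier of 5.2 kcal/mol above the minimum at the reactant end of the path, in electronic energy at ωB97X-D/def2-TZVP//B3LYP-D3(BJ)/def2-SVP in the gas phase.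

What about the two ends of the path? For the open chain going over to the ring, the geometry's own level has a -56.1 kcal/mol reaction energy between the minima at the two ends of the path, in electronic energy at B3LYP-D3(BJ)/def2-SVP in the gas phase. The second basis set has a -58.6 kcal/mol reaction energy between the minima at the two ends of the path, in electronic energy at B3LYP-D3(BJ)/6-31G(d)//B3LYP-D3(BJ)/def2-SVP in the gas phase. The next functional shows a -64.2 kcal/mol reaction energy between the minima at the two ends of the path, in electronic energy at ωB97M-V/def2-TZVP//B3LYP-D3(BJ)/def2-SVP in the gas phase. The last one comes to a -62.0 kcal/mol reaction energy between the minima at the two ends of the path, in electronic energy at ωB97X-D/def2-TZVP//B3LYP-D3(BJ)/def2-SVP in the gas phase.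

Now the shifts, in the order used above. For the second basis set, from B3LYP-D3(BJ)/def2-SVP to B3LYP-D3(BJ)/6-31G(d)//B3LYP-D3(BJ)/def2-SVP the barrier, counted from the minimum at the reactant end of the path, moves by 0.9 kcal/mol: the two values count as about the same; both barriers are in electronic energy in the gas phase. Taking the next functional, from B3LYP-D3(BJ)/def2-SVP to ωB97M-V/def2-TZVP//B3LYP-D3(BJ)/def2-SVP the barrier, counted from the minimum at the reactant end of the path, falls by 1.4 kcal/mol; both barriers are in electronic energy in the gas phase. And for the final level on the list, from B3LYP-D3(BJ)/def2-SVP to ωB97X-D/def2-TZVP//B3LYP-D3(BJ)/def2-SVP the barrier, counted from the minimum at the reactant end of the path, moves by 0.2 kcal/mol: the two values count as about the same; both barriers are in electronic energy in the gas phase.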